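`[CH2:5]=[O+:6][O-:9].N#CCC(CC#N)C[OH:4]`

C5-O4 has to form, O9-H4 has to form, and O4-H4 has to break: I read all three off `[CH2:5]=[O+:6][O-:9].N#CCC(CC#N)C[OH:4]>>N#CCC(CC#N)C[O:4][CH2:5][O:6][OH:9]`. As drawn, from left to right, this step is an addition of the O-H bond of a single water or alcohol molecule across a carbonyl oxide, computed in the gas phase. I take the left side of the drawing. One molecule is `[CH2:5]=[O+:6][O-:9]`. C5 is a methylene carbon, double-bonded to O6. O6 bears a formal plus charge. O9 is the terminal oxygen, singly bonded to O6, and it bears a formal minus charge. The other molecule is `N#CCC(CC#N)C[OH:4]`. O4 is its hydroxyl oxygen, and it carries H4. O4 is bonded to a methylene group. That group is bonded to a carbon with two further arms, and each arm ends in a cyano group. The right side is one molecule, `N#CCC(CC#N)C[O:4][CH2:5][O:6][OH:9]`. I walk along its chain from O4: C5, then O6, then O9, then H4 at the end. O4 now holds C5 in place of H4. H4 has gone over to O9. C5-O6 drops to a single bond. The formal charges are gone. The cyano groups stand as drawn on both sides. That settles what the structures tell me. Three things stay open: the place of the transition state, its height, and the way the bonds change along the path. I commit to following the path from the reactant end.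

I need a convention for the energies, and I fix it here: unless something else is named, an energy here is an electronic energy at B3LYP-D3(BJ)/def2-SVP in the gas phase and a barrier is counted from the complex of the two partners. I need one for the bonds as well: the charges are IAO charges and the bond orders are of Wiberg's kind, in the IAO basis. I take the three bonds by their labels: C5-O4, O9-H4, O4-H4. 1% of the way along the stretch of the path in which the bonds change, the electronic energy at B3LYP-D3(BJ)/def2-SVP in the gas phase lies 4.8 kcal/mol above the complex of the two partners; C5-O4 measures 2.36 Å (bond order 0.13), O9-H4 measures 1.76 Å (0.12), O4-H4 measures 0.99 Å (0.76).

Where does the transition state lie? The transition state comes at 31% of the stretch of the path in which the bonds change. How high is it? In the calculation the climb comes to a 6.4 kcal/mol barrier at B3LYP-D3(BJ)/def2-SVP in the gas phase, in electronic energy, above the complex of the two partners. Beside it stands a 6.9 kcal/mol barrier at ωB97M-V/def2-TZVP//B3LYP-D3(BJ)/def2-SVP in the gas phase, in electronic energy, above the complex of the two partners. How far have the three bonds moved at that point? The three forming and breaking bonds have made 20% of their change in bond order at the transition state, on average: by that measure (under 40% early, over 60% late) it is early; where it lies on the way, in per cent of the stretch, is another measure. Which has come further at the transition state, C5-O4 or O9-H4? At the transition state, C5-O4 is further along than O9-H4. And do O9-H4 and O4-H4 change together or one after the other? Along the path O9-H4 and O4-H4 change together. Along the path the bonds change in one stage.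

Again I look at C5-O4, O9-H4 and O4-H4. 95% of the way along the stretch of the path in which the bonds change, the electronic energy at B3LYP-D3(BJ)/def2-SVP in the gas phase lies 30.3 kcal/mol below the complex of the two partners; C5-O4 measures 1.43 Å (bond order 0.95), O9-H4 measures 0.98 Å (0.78), O4-H4 measures 1.76 Å (0.09). At 95% of that stretch the path is not yet at its end: the energy there lies 4.9 kcal/mol above the minimum at the product end of the path. The calculation gives a reaction energy of -35.2 kcal/mol at B3LYP-D3(BJ)/def2-SVP in the gas phase, in electronic energy, between the minima at the two ends of the path.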